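Start with the reaction as you see it drawn, and look for the groups on its reacting atoms: `O=C(C(F)(F)F)[C:4]#[N+:5][S-:1].C1COC([C:3]#[N:9])O1>>O=C(C(F)(F)F)[c:4]1[n:5][s:1][c:3](C2OCCO2)[n:9]1`. The step drawn here, read from left to right, is a 1,3-dipolar cycloaddition of a nitrile sulfide to a nitrile.

What sits on C4? A trifluoroacetyl group: C4 carries a carbonyl carbon, and that carbon carries the trifluoromethyl group. On its other side, C4 is triply bonded to N5, and N5 is joined to S1. You can see formal charges there, plus on N5 and minus on S1. The chain of C4, N5 and S1 is the reacting part of the nitrile sulfide.

And the partner? It is a nitrile whose cyano carbon, C3, is bonded to a carbon of a dioxolane ring. That ring has five members: two oxygens, two methylene carbons, and the carbon between the oxygens, which carries one hydrogen and the cyano group. N9 is triply bonded to C3 and carries nothing else.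

Which bonds must form? Two, and both run between the molecules. C4 joins N9 in the new bond C4-N9, and S1 joins C3 in the new bond S1-C3. So the carbon end of the nitrile sulfide pairs with the nitrogen of the nitrile, and the sulfur end pairs with the carbon. What becomes of the triple bonds? C4-N5 and N9-C3 are both triple as drawn, and neither is triple in the product.

The product has a new five-membered ring of C4, N5, S1, C3 and N9, and the formal charges are gone. C4 now bears the trifluoroacetyl group and C3 the dioxolane ring.

The geometries come from B3LYP-D3(BJ)/def2-SVP; the barriers, electronic energies in the gas phase, count from the separated molecules. +3.3 kcal/mol: by so much this step's barrier moves from B3LYP-D3(BJ)/def2-SVP, 2.3 kcal/mol, to ωB97M-V/def2-TZVP, 5.6 kcal/mol. The class's own record, 30 steps computed alike: a median move of +3.6 kcal/mol, eight of ten from +2.7 kcal/mol to +4.2 kcal/mol: this step lies inside that span. A next step of this class computed alike: its barrier at B3LYP-D3(BJ)/def2-SVP plus the class's median, give or take 0.9 kcal/mol, is what to expect at ωB97M-V/def2-TZVP: it held in eight of ten or more of these steps. On this step itself 2.3 kcal/mol with the median added gives 5.9 kcal/mol, 0.3 kcal/mol from the 5.6 kcal/mol at ωB97M-V/def2-TZVP: within that allowance; with nothing added the two barriers lie 3.3 kcal/mol apart; this step is itself among the 30 steps counted.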